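`N/[C:1](=[N:3]\O)[CH2:6][CH:4]=O`

C4-N3 has to be made and C6-C4 broken in the step `N/[C:1](=[N:3]\O)[CH2:6][CH:4]=O>>N[C:1]([N:3](O)[CH:4]=O)=[CH2:6]`. A carbon-nitrogen bond forms, a carbon-carbon bond breaks, a carbon-carbon single bond becomes a double bond and a carbon-nitrogen double bond becomes a single bond: this pattern the step shares with the other members of its class, steps that start from one molecule, all from a public data set, all recomputed at one level. Of a structure only the changing bonds, and which of them have an atom in common, decide on membership; 10 non-hydrogen atoms is the largest member's size. The reactant is an open-chain amidoxime with an aldehyde group at the end of its carbon chain. C1 carries an amino group, a double bond to N3 and a single bond to the methylene carbon C6. N3 carries a hydroxyl group, so its two neighbours in the reactant are C1 and the hydroxyl oxygen. C6 bears two hydrogens and joins C1 to C4, the aldehyde carbon, which bears one hydrogen and a doubly bonded oxygen. N3 and C4 stand at the two ends of the chain N3, C1, C6, C4, and at the saddle point these reacting atoms form a ring of four atoms. In the same step C6-C1 rises to a double bond and C1-N3 drops to a single bond. Reactant and product are isomers. The product is an open-chain formamide: N3 now has three neighbours, the hydroxyl oxygen, C1 and the formyl carbon C4, while C1 keeps its amino group and C6 has become a terminal methylene group. In this class one molecule passes through the saddle point; its barriers here are measured from the minimum at the reactant end of the path, at B3LYP-D3(BJ)/def2-SVP, gas phase, on that level's own geometries and harmonic frequencies. Vibrations keep half a quantum each even at absolute zero: the zero-point energy; its change on the way to the saddle point goes into the barrier. This step's barrier: 42.2 kcal/mol in electronic energy, 40.9 kcal/mol with zero-point energy; the correction is -1.3 kcal/mol. 281 steps of the class are counted: their median correction is -2.1 kcal/mol, and four of five run from -3.2 kcal/mol to -1.4 kcal/mol; this step's correction lies over that range. On a further step of the class take 2.1 kcal/mol off the electronic barrier and keep a margin of 1.1 kcal/mol: that held in at least four of five counted steps. Applied here the rule yields 40.1 kcal/mol, the calculation 40.9 kcal/mol; that leaves 0.8 kcal/mol, which is inside the margin; the margin is the greater distance from the median to an end of the range, so a step past the end nearer the median may still fall inside it.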